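How high is the barrier of this step, and where do the two moving hydrogens sit at its saddle point: `O=c1c([C@@]([O-:9])([NH+:6]2CCCC2)OC)c(O)c2cc(Oc3ccccc3)ccc2n1C.[nH:1]1cccc[c:8]1=[O:3]>>c1(Oc2ccc3n(c(=O)c(c(c3c2)O)[C@]([N:6]2CCCC2)([OH:9])OC)C)ccccc1.c1c[n:1][c:8]([OH:3])cc1`?

The forecaster pictured the pyridone as a shuttle between an ammonium and an alkoxide on one carbon. It reasoned that the alkoxide would be a very strong base and that the ammonium would be a very strong acid. The forecaster expected the nitrogen-hydrogen and carbonyl groups of the pyridone to bridge the two charged sites. The forecaster argued that neutralising those charges would release a great deal of energy, and it reasoned that this would outweigh the small cost of tautomerising the pyridone. The forecaster assumed that little movement of the heavy atoms would be needed. A low barrier should follow from this, and zero-point loss in the stretching modes of the moving protons should lower it further in free energy.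

The forecaster judged the alkoxide to be the strongest driving partner, so it expected H1 to be moving first, with N1-H1 stretched at the transition state. It reasoned that O3 would pull on H6 as negative charge built on the pyridone. H6 should sit closer to N6 than to O3 at the saddle.

Now read the drawing. On the left, O9 carries a negative charge and N6 a positive one, and both stand on the carbon that also bears the methoxy group. In the pyridone, H1 sits on N1 and O3 is double-bonded to C8. On the right, the former H1 sits on O9 and the former H6 on O3, while N6 and N1 carry no hydrogen. Two bonds form, O9-H1 and H6-O3. Two break, N6-H6 and N1-H1. O3-C8 drops to a single bond.

The drawing shows a proton relay through 2-pyridone which converts a zwitterionic tetrahedral adduct into the neutral form.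

The neural network potential OrbMol v2 supplied both energies and geometries.

Counting starts at the minimum at the start of the path, with gas-phase free energy (low modes treated after Grimme, at 298 K and 1 atm); at the reactant end the molecules form one complex.

The height of the climb is the next question. The computation yields a 6.5 kcal/mol barrier. The blind forecast of 3.0 kcal/mol for the barrier was 3.5 kcal/mol too low. The step also carries a 5.7 kcal/mol reaction energy, from one end of the path to the other, with the products together as one complex. At this level the step runs uphill between these complexes, so the guess that neutralising the charges would outweigh the cost of tautomerising the pyridone did not hold. The barrier starts from a single conformer and arrangement of the partners, and a lower one is not ruled out.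

Now the four bonds to hydrogen. The bonds that break measure N6-H6 at 1.04 Å at the path's start and N1-H1 at 1.04 Å at the path's reactant end. The bonds that form measure O9-H1 at 0.99 Å in the path's last minimum and H6-O3 at 1.00 Å in the path's last minimum.

The next thing to ask about is H6. The calculation places it with N6-H6 at 1.19 Å in the transition state and H6-O3 at 1.33 Å in the transition structure. The guess of 1.40 Å for H6-O3 turned out 0.07 Å too long.

The bond orders are Wiberg's, by GFN2-xTB. The two bonds to H6 carry an N6-H6 bond order of 0.55 at the saddle point and an H6-O3 bond order of 0.33. Beside them stands an O3-C8 bond order of 1.31. The bonds to H1 carry an O9-H1 bond order of 0.67 and an N1-H1 bond order of 0.18. The lengths around H1 are O9-H1 at 1.05 Å at the saddle point and N1-H1 at 1.55 Å at the saddle point. The guess of 1.30 Å for N1-H1 lay 0.25 Å too short. The potential aims to copy ωB97M-V in def2-TZVPD. One shift fitted to DFT on related steps lowered the energy of the saddle point by three tenths of a kcal/mol. A hydrogen bond that is not drawn joins a hydroxyl hydrogen of the substrate to O9 at all three points.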